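Exam question: how high is the barrier of this step, and in how many correct ways can that height be quoted?

Two bonds have to be made in `O=C(C(F)(F)F)[C:6]#[N+:8][S-:7].C[C:9](C)=[N:4]C(F)(F)F>>C[C:9]1(C)[S:7][N:8]=[C:6](C(=O)C(F)(F)F)[N:4]1C(F)(F)F`: C6-N4 and S7-C9. In the same step N4-C9 drops to a single bond, and C6-N8, drawn triple in `O=C([C:6]#[N+:8][S-:7])C(F)(F)F`, is drawn double in `C[C:9]1(C)[S:7][N:8]=[C:6](C(=O)C(F)(F)F)[N:4]1C(F)(F)F`. In the first reactant, N8 carries a formal positive charge and S7 a formal negative one, while C6 bears the carbonyl group with its trifluoromethyl group. In `C[C:9](C)=[N:4]C(F)(F)F`, C9 bears two methyl groups and N4 a trifluoromethyl group. The product holds a five-membered ring.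

As drawn, from left to right, this step is a 1,3-dipolar cycloaddition of a nitrile sulfide to an imine.

Three things are open. How high does the saddle point between these ends stand? In which kind of energy is that height quoted? From which zero is it counted?

The convention comes first: unless something else is named, barriers are counted from the separated molecules and given in electronic energy, in the gas phase, at ωB97M-V/def2-TZVP//B3LYP-D3(BJ)/def2-SVP. On that convention the step has a barrier that comes to 2.3 kcal/mol above the separated molecules, in electronic energy at ωB97M-V/def2-TZVP//B3LYP-D3(BJ)/def2-SVP in the gas phase.

Now the kinds of energy, one by one, starting from this bare electronic energy. Zero-point energy enters next, and the step has a barrier that comes to 3.0 kcal/mol above the separated molecules, in electronic energy with zero-point energy at ωB97M-V/def2-TZVP//B3LYP-D3(BJ)/def2-SVP in the gas phase. The enthalpy of activation is the enthalpy of the transition state minus the enthalpy of the starting point of the count. For this saddle point the calculation has a barrier that comes to 2.8 kcal/mol above the separated molecules, in enthalpy at ωB97M-V/def2-TZVP//B3LYP-D3(BJ)/def2-SVP in the gas phase. Free energy is the next kind, and here the step shows a barrier that comes to 16.7 kcal/mol above the separated molecules, in free energy (harmonic, 1 atm) at ωB97M-V/def2-TZVP//B3LYP-D3(BJ)/def2-SVP in the gas phase. Treating the low modes after Grimme gives a barrier that comes to 17.5 kcal/mol above the separated molecules, in free energy (low modes after Grimme, 1 atm) at ωB97M-V/def2-TZVP//B3LYP-D3(BJ)/def2-SVP in the gas phase.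

The standard state is the last setting to change in this series, once for each treatment of the low modes. The harmonic treatment then stands at a barrier that comes to 14.8 kcal/mol above the separated molecules, in free energy (harmonic, 1 M) at ωB97M-V/def2-TZVP//B3LYP-D3(BJ)/def2-SVP in the gas phase. The treatment after Grimme stands at a barrier that comes to 15.6 kcal/mol above the separated molecules, in free energy (low modes after Grimme, 1 M) at ωB97M-V/def2-TZVP//B3LYP-D3(BJ)/def2-SVP in the gas phase.

Every number so far has the separated molecules as its zero. The two partners also form a complex, and the minimum at the reactant end of the path is a starting point of its own. From there the step shows a barrier that comes to 10.6 kcal/mol above the complex of the two partners, in electronic energy at ωB97M-V/def2-TZVP//B3LYP-D3(BJ)/def2-SVP in the gas phase. Its free-energy counterpart is a barrier that comes to 12.3 kcal/mol above the complex of the two partners, in free energy (harmonic, 1 atm) at ωB97M-V/def2-TZVP//B3LYP-D3(BJ)/def2-SVP in the gas phase.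

How far apart do the two zeros lie? Counted from the complex of the two partners the barrier in electronic energy at B3LYP-D3(BJ)/def2-SVP in the gas phase is 11.0 kcal/mol higher than counted from the separated molecules. One caution: in a basis of this size each partner borrows the other's basis functions once the two are close, which lowers the complex and the transition state by a few kcal/mol against the separated molecules (basis-set superposition).

Where does the step lead? The path has a reaction energy that comes to -25.7 kcal/mol between the minima at the two ends of the path, in electronic energy at B3LYP-D3(BJ)/def2-SVP in the gas phase. The step has a reaction energy that comes to -35.3 kcal/mol between the minima at the two ends of the path, in electronic energy at ωB97M-V/def2-TZVP//B3LYP-D3(BJ)/def2-SVP in the gas phase.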